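What sits on the reacting atoms of `ClC(Cl)(Cl)[C:3]([O:4][C@@H:1](c1ccco1)[CH:5]=[CH2:9])=[NH:2]>>ClC(Cl)(Cl)[C:3](=[O:4])[NH:2][CH2:9]/[CH:5]=[CH:1]/c1ccco1`? On the left, C1 bears the furan ring, O4 and C5, and C5 is joined by a double bond to C9, a methylene end. C3 carries the trichloromethyl group, O4 and a double bond to N2, which bears a hydrogen.

The step drawn here, read from left to right, is a [3,3]-sigmatropic rearrangement of an allylic imidate to an amide (the Overman type).

As drawn, N2-C9 forms and O4-C1 breaks. C3-O4 rises to a double bond, C1-C5 rises to a double bond, N2-C3 drops to a single bond and C5-C9 drops to a single bond. In the calculation the reacting atoms form a ring of six atoms at the transition state, a chair.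

How hard should this shift be? The forecaster reasoned that a strong carbon-oxygen single bond must break with the new nitrogen-carbon bond only partly made, so it expected a demanding step. The forecaster thought the trichloromethyl group would polarize the imidate and the furyl group would stabilize positive character at C1. It concluded that both effects should ease the barrier. And how far down should the step lead? The forecaster reasoned that the carbon-oxygen double bond and the amide group should be worth more than what the imidate offers. It also expected the conjugated trans alkene of the product to add to that gain over the terminal alkene.

Before any of this can be tested, what exactly is being counted? What follows is electronic energy at ωB97M-V/def2-TZVP on geometries from B3LYP-D3(BJ)/def2-SVP in the gas phase, with each barrier counted from the reactant at its lowest located minimum, wherever nothing else is named.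

The saddle point then stands at a barrier that comes to 30.3 kcal/mol in electronic energy above the reactant at its lowest located minimum at ωB97M-V/def2-TZVP//B3LYP-D3(BJ)/def2-SVP in the gas phase. The blind forecast of 27.0 kcal/mol for the barrier in electronic energy above the reactant at its lowest located minimum at ωB97M-V/def2-TZVP//B3LYP-D3(BJ)/def2-SVP in the gas phase lies 3.3 kcal/mol under the calculated value.

Is that the only honest figure? Take the kinds of energy one at a time. The zero-point term brings a barrier that comes to 29.1 kcal/mol in electronic energy with zero-point energy above the reactant at its lowest located minimum at ωB97M-V/def2-TZVP//B3LYP-D3(BJ)/def2-SVP in the gas phase. Enthalpy is next, with a barrier that comes to 28.8 kcal/mol in enthalpy above the reactant at its lowest located minimum at ωB97M-V/def2-TZVP//B3LYP-D3(BJ)/def2-SVP in the gas phase.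

What of free energy? The harmonic treatment yields a barrier that comes to 30.4 kcal/mol in free energy (harmonic, 1 atm) above the reactant at its lowest located minimum at ωB97M-V/def2-TZVP//B3LYP-D3(BJ)/def2-SVP in the gas phase. At the geometry level, going from electronic energy to free energy (harmonic, 1 atm) at B3LYP-D3(BJ)/def2-SVP in the gas phase moves the barrier, counted from the reactant at its lowest located minimum, by 0.1 kcal/mol: the two values count as about the same. Treating the low modes separately yields a barrier that comes to 29.7 kcal/mol in free energy (low modes after Grimme, 1 atm) above the reactant at its lowest located minimum at ωB97M-V/def2-TZVP//B3LYP-D3(BJ)/def2-SVP in the gas phase.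

One convention remains to be checked. A standard state names the pressure or concentration at which every species is taken when its free energy is quoted, and for a dissolved species this is by convention a fixed concentration. On that footing the calculation has a barrier that comes to 30.4 kcal/mol in free energy (harmonic, 1 M) above the reactant at its lowest located minimum at ωB97M-V/def2-TZVP//B3LYP-D3(BJ)/def2-SVP in the gas phase. The low-mode treatment then has a barrier that comes to 29.7 kcal/mol in free energy (low modes after Grimme, 1 M) above the reactant at its lowest located minimum at ωB97M-V/def2-TZVP//B3LYP-D3(BJ)/def2-SVP in the gas phase.

Does the zero matter as well? The minimum where the path itself starts is a zero of its own, and from there the calculation places a barrier that comes to 30.4 kcal/mol in electronic energy above the minimum at the reactant end of the path at ωB97M-V/def2-TZVP//B3LYP-D3(BJ)/def2-SVP in the gas phase.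

Where does the step lead? The path ends with a -20.9 kcal/mol reaction energy in electronic energy between the minima at the two ends of the path at ωB97M-V/def2-TZVP//B3LYP-D3(BJ)/def2-SVP in the gas phase. The geometry method returns a -26.7 kcal/mol reaction energy in electronic energy between the minima at the two ends of the path at B3LYP-D3(BJ)/def2-SVP in the gas phase. The calculation also gives a -22.6 kcal/mol reaction energy in electronic energy between the reactant and the product, each at its lowest located minimum at ωB97M-V/def2-TZVP//B3LYP-D3(BJ)/def2-SVP in the gas phase. The blind forecast of -20.0 kcal/mol for the reaction energy in electronic energy between the reactant and the product, each at its lowest located minimum at ωB97M-V/def2-TZVP//B3LYP-D3(BJ)/def2-SVP in the gas phase lies 2.6 kcal/mol over the calculated value.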